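`O=[N+]([O-])/[CH:5]=[CH:9]/[CH:2]=[CH2:4].O=C1OC(=O)[CH:8]=[CH:6]1>>O=C1OC(=O)[C@@H:8]2[C@H:5]([N+](=O)[O-])[CH:9]=[CH:2][CH2:4][C@H:6]12`

`C/[CH:5]=[CH:9]/[CH:2]=[CH2:4].O=C1OC(=O)[CH:8]=[CH:6]1>>C[C@@H:5]1[CH:9]=[CH:2][CH2:4][C@@H:6]2C(=O)OC(=O)[C@H:8]12`

Read from left to right, both reactions drawn here are of one class: each is a Diels-Alder reaction.

The one change between the two structures: the nitro member has a nitro group on C5, and the methyl member has a methyl group there. Everything else is drawn alike. In both members the diene is an open four-carbon chain, with double bonds C9-C5 and C4-C2 joined through C2-C9, and C4 is a bare methylene end. The partner in both is maleic anhydride: a five-membered ring of C6, C8, two carbonyl carbons and the ring oxygen, with its double bond at C6-C8.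

Two bonds form: C4-C6 and C5-C8. No bond breaks. C4-C2, C9-C5 and C6-C8 each drop to a single bond, and C2-C9 rises to a double bond.

Note the position of the group: it sits directly on a reacting atom. C5 is one end of the diene and the carbon where C5-C8 forms.

Each product is a six-membered carbon ring, C4, C2, C9, C5, C8 and C6, with its one double bond at C2-C9. This ring is fused along C6-C8 to the anhydride ring. The group stays on C5, now a ring carbon between C9 and C8, and C5, C6 and C8 are drawn as defined stereocentres.

Both levels are asked on one set of geometries, optimised at B3LYP-D3(BJ)/def2-SVP; the two barriers have one kind of zero: the separated molecules; at 1.0 kcal/mol or less a gap counts as too close to call; every barrier below is an electronic energy in the gas phase.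

For the nitro member the barrier at B3LYP-D3(BJ)/def2-SVP is 8.6 kcal/mol, for the methyl member it is 4.1 kcal/mol: the two lie 4.5 kcal/mol apart, and the methyl member has the lower barrier.

The nitro member's barrier stands at 15.8 kcal/mol and the methyl member's at 11.1 kcal/mol at ωB97M-V/def2-TZVP; the methyl member's is the lower by 4.7 kcal/mol.

Going from B3LYP-D3(BJ)/def2-SVP to ωB97M-V/def2-TZVP, the barrier of the nitro member moves by +7.2 kcal/mol, that of the methyl member by +7.0 kcal/mol; the gap between the two, counted as the methyl member's barrier less the nitro member's, changes from -4.5 kcal/mol to -4.7 kcal/mol, by 0.2 kcal/mol.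

For the 3,504 pairs counted in this class, which 3,747 reactions make up, the median size of a barrier's move is 6.8 kcal/mol, that of a gap's move 0.4 kcal/mol; 0.8 kcal/mol or less holds for eight of ten gaps; among the 2,050 pairs with a called gap at B3LYP-D3(BJ)/def2-SVP the order is the same at ωB97M-V/def2-TZVP for 1,708, the other way round for 3 and too close to call for 339; this pair is among those counted.

With a further pair of the class in view, the gap at B3LYP-D3(BJ)/def2-SVP carries over to ωB97M-V/def2-TZVP as it is, within 0.8 kcal/mol in eight cases of ten; a single barrier is another matter: its median move, 6.8 kcal/mol, is at least twice the gap's, 0.4 kcal/mol; none of these numbers says how accurate either level is.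

With 0.2 kcal/mol, the move of this pair's gap lies within the 0.8 kcal/mol that eight of ten keep; the methyl member has the lower barrier at B3LYP-D3(BJ)/def2-SVP and at ωB97M-V/def2-TZVP alike: the order holds.

How often such an estimate holds was counted on some computed cases of the class; for further cases it may hold less often.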